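`COC/[CH:1]=[CH:9]/[CH:6]=[CH2:3].c1coc(C[CH:5]=[O:8])n1`

How high is the barrier of this step, and how far does that number differ from one level of theory to another?

Let us begin with the ring of atoms in which the bonds change: at the saddle point the reacting atoms C1, C9, C6, C3, C5 and O8 form a ring of six, in the step `COC/[CH:1]=[CH:9]/[CH:6]=[CH2:3].c1coc(C[CH:5]=[O:8])n1>>COC[C@H:1]1[CH:9]=[CH:6][CH2:3][C@H:5](Cc2ncco2)[O:8]1`. The transition state is exo.

As drawn, from left to right, this step is a hetero-Diels-Alder reaction of a diene with a heterodienophile.

Now read the drawing slowly. On the left, the chain C1, C9, C6, C3 carries the methoxymethyl group on C1 and ends in a methylene at C3. The partner has a carbon-oxygen double bond between C5 and O8, and C5 is linked through a methylene to the oxazole ring. Two bonds form: C3-C5 is one new bond, and C1-O8 is the other. C6-C9 rises to a double bond. C3-C6 drops to a single bond. C9-C1 drops to a single bond. C5-O8 drops to a single bond. In the product, O8 stands between C1 and C5 in a six-membered ring, and each of these two carbons keeps its group.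

The drawing gives no energy, and for that we turn to the calculation. The saddle point and the minima on both sides were optimised at B3LYP-D3(BJ)/def2-SVP, the geometry's own level, and each other level is a single point on those geometries. The setting, unless another is named: electronic energy, B3LYP-D3(BJ)/def2-SVP, the gas phase, with a barrier measured from the separated molecules. What does the geometry's own level give for the climb? What do the other levels give, one after another? How far does each stand from the geometry's own level?

The calculation starts from a 14.8 kcal/mol barrier at B3LYP-D3(BJ)/def2-SVP in the gas phase, in electronic energy, above the separated molecules. Change only the basis set, and the same saddle point carries a 19.1 kcal/mol barrier at B3LYP-D3(BJ)/def2-TZVP//B3LYP-D3(BJ)/def2-SVP in the gas phase, in electronic energy, above the separated molecules. Holding that basis set and changing the functional, the calculation has a 16.5 kcal/mol barrier at PBE0-D3(BJ)/def2-TZVP//B3LYP-D3(BJ)/def2-SVP in the gas phase, in electronic energy, above the separated molecules. One remaining functional on that basis set brings a 20.8 kcal/mol barrier at ωB97M-V/def2-TZVP//B3LYP-D3(BJ)/def2-SVP in the gas phase, in electronic energy, above the separated molecules.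

What lies between the two sides of the drawing? For the whole step, the calculation has a -29.9 kcal/mol reaction energy at B3LYP-D3(BJ)/def2-SVP in the gas phase, in electronic energy, between the separate, relaxed molecules of the two sides. Changing only the basis set gives a -21.6 kcal/mol reaction energy at B3LYP-D3(BJ)/def2-TZVP//B3LYP-D3(BJ)/def2-SVP in the gas phase, in electronic energy, between the separate, relaxed molecules of the two sides. On that basis set, the other two functionals come to a -31.4 kcal/mol reaction energy at PBE0-D3(BJ)/def2-TZVP//B3LYP-D3(BJ)/def2-SVP in the gas phase, in electronic energy, between the separate, relaxed molecules of the two sides and a -29.9 kcal/mol reaction energy at ωB97M-V/def2-TZVP//B3LYP-D3(BJ)/def2-SVP in the gas phase, in electronic energy, between the separate, relaxed molecules of the two sides.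

Now take the distance of each barrier from the geometry's own level, in the same order of levels. With B3LYP-D3(BJ)/def2-SVP as the reference, B3LYP-D3(BJ)/def2-TZVP//B3LYP-D3(BJ)/def2-SVP gives a barrier, counted from the separated molecules, that is 4.3 kcal/mol higher, in electronic energy in the gas phase. Turning to the next one, with B3LYP-D3(BJ)/def2-SVP as the reference, PBE0-D3(BJ)/def2-TZVP//B3LYP-D3(BJ)/def2-SVP gives a barrier, counted from the separated molecules, that is 1.7 kcal/mol higher, in electronic energy in the gas phase. And for the remaining one, with B3LYP-D3(BJ)/def2-SVP as the reference, ωB97M-V/def2-TZVP//B3LYP-D3(BJ)/def2-SVP gives a barrier, counted from the separated molecules, that is 6.0 kcal/mol higher, in electronic energy in the gas phase.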